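Which groups sit on and next to the reacting atoms? The reaction as drawn is `O=[N+]([O-])c1cccc([CH2:1][C:3][Cl:9])c1>>O=[N+]([O-])c1cccc(/[CH:1]=[CH:3]\[Cl:9])c1`. As drawn, from left to right, this step is a 1,2-shift of hydrogen in a singlet carbene.

What does the reactant carry at its two reacting carbons? C1 is a methylene carbon: it bears two hydrogens, one of them H1, and it is bonded to a benzene ring and to C3. C3 is the carbene carbon. As drawn it has two bonds, one to C1 and one to Cl9, and it bears no hydrogen. Chlorine is the one substituent on the carbene carbon, and the aryl ring stands on the carbon next to it.

What does the ring carry? It is a six-membered benzene ring with two substituents, the nitro group and the two-carbon chain. One ring carbon lies between the two ring carbons that bear them, so the pair stands meta. The nitro group holds the formal charges of the molecule, plus on nitrogen and minus on one oxygen. No bond of the ring or of the nitro group changes in this step.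

Which bonds do change? H1 passes from C1 to C3: the H1-C1 bond breaks and the H1-C3 bond forms. C1-C3 rises to a double bond.

What is new in the product, `O=[N+]([O-])c1cccc(/[CH:1]=[CH:3]\[Cl:9])c1`? It is an alkene. C1 now bears the aryl ring and one hydrogen, C3 bears the former H1 and Cl9, and the aryl ring and Cl9 stand cis across the double bond as drawn.

Gas phase, electronic energies, barriers from the reactant at its lowest located minimum; the geometries come from B3LYP-D3(BJ)/def2-SVP. This step's barrier reads 10.7 kcal/mol at B3LYP-D3(BJ)/def2-SVP and 11.4 kcal/mol at ωB97M-V/def2-TZVP, a move by +0.7 kcal/mol. Of its class 117 steps are computed alike: for them that move has a median of +0.8 kcal/mol, and eight of ten lie between -0.7 kcal/mol and +2.2 kcal/mol: this step lies inside that span. A next step of this class computed alike: its barrier at B3LYP-D3(BJ)/def2-SVP plus the class's median, give or take 1.5 kcal/mol, is what to expect at ωB97M-V/def2-TZVP: it held in eight of ten or more of these steps. For this step the sum is 11.5 kcal/mol and the barrier at ωB97M-V/def2-TZVP 11.4 kcal/mol: 0.1 kcal/mol apart, within the allowance; taken as it is, the barrier at B3LYP-D3(BJ)/def2-SVP misses that at ωB97M-V/def2-TZVP by 0.7 kcal/mol; this step is one of the 117 steps counted.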